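`COC(OC)[C@@:5]1(C)[C:8](=O)[CH:1]=[C:7]1C`

I start with the drawing and read the reactant. The ring as drawn has four atoms. C5 is a ring carbon with two substituents: a methyl group and a dimethoxymethyl group, whose carbon holds two methoxy groups. C8, next to C5, is the carbonyl carbon of the ring. C1, next to C8, carries one hydrogen and a double bond to C7. C7 carries a methyl group and is bonded to C5. That gives me the bond to watch: C8-C5 joins the carbonyl carbon to the carbon with the two substituents.

Here is the step as drawn: `COC(OC)[C@@:5]1(C)[C:8](=O)[CH:1]=[C:7]1C>>COC(OC)/[C:5](C)=[C:7](/C)[CH:1]=[C:8]=O`.

As drawn, from left to right, this step is an electrocyclic ring opening of a cyclobutenone to a vinylketene.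

I read across the arrow, one bond at a time. C8-C5 breaks. C8 keeps its oxygen. C8-C1 rises to a double bond. C1-C7 drops to a single bond. C7-C5 rises to a double bond. The ring is gone on the right-hand side, and a chain runs from C5 through C7 and C1 to C8 and its oxygen. The dimethoxymethyl group stays on C5, and each methyl group stays on its own carbon.

I fix my terms now, then I walk the path. The setting, unless another is named: electronic energy, B3LYP-D3(BJ)/def2-SVP, the gas phase; a barrier is measured from the minimum at the reactant end of the path. The bond orders are of Wiberg's kind, in the IAO basis and the charges are IAO charges. Along the path the bonds change in one stage.

I commit to C8-C5 as the bond to follow. How long is C8-C5 on the climb?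

At 27% of the stretch of the path in which the bonds change the electronic energy at B3LYP-D3(BJ)/def2-SVP in the gas phase is 17.8 kcal/mol above the minimum at the reactant end of the path, with C8-C5 at 1.78 Å (bond order 0.75).

Where does C8-C5 make half of its change?

C8-C5 has made half of its change by 54% of the stretch of the path in which the bonds change.

I keep my eyes on the same two atoms, C8 and C5. Where does the transition state lie?

The transition state is reached at 62% of that stretch. I look at C8-C5 once more at that place. At 62% of the stretch of the path in which the bonds change the electronic energy at B3LYP-D3(BJ)/def2-SVP in the gas phase is 27.9 kcal/mol above the minimum at the reactant end of the path, with C8-C5 at 2.18 Å (bond order 0.36).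

From the point at 62% of that stretch the energy has 27.1 kcal/mol yet to fall to the minimum at the product end of the path. The calculation gives a reaction energy of 0.8 kcal/mol at B3LYP-D3(BJ)/def2-SVP in the gas phase, in electronic energy, between the minima at the two ends of the path.

How high is the barrier?

The climb comes out as a 27.9 kcal/mol barrier at B3LYP-D3(BJ)/def2-SVP in the gas phase, in electronic energy, above the minimum at the reactant end of the path. Beside it stands a 31.4 kcal/mol barrier at ωB97M-V/def2-TZVP//B3LYP-D3(BJ)/def2-SVP in the gas phase, in electronic energy, above the minimum at the reactant end of the path.

One question remains for me, and it concerns the breaking bond C8-C5. How far has it come at the transition state?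

At the transition state the breaking bond stands at 64% of its change in bond order; under 40% counts as early and over 60% as late, so it is late; the per cent of the stretch measures something else, the place on the way.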